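`N#CC[C:8]#[N+:5][S-:2].CC[CH:1]=[C:9](C)C`

Let me start with what is drawn. One partner carries a cyano group at one end of a short chain. The methylene carbon next to that cyano group sits on C8. C8 is joined to N5, and N5 is joined to S2. N5 bears the formal plus charge and S2 the formal minus charge. So the reacting part of this partner is a chain of three atoms: C8, N5, S2. The other partner is an alkene. C1 carries one hydrogen and an ethyl group. C9 carries two methyl groups. The double bond joins C1 and C9.

Here is the reaction as drawn: `N#CC[C:8]#[N+:5][S-:2].CC[CH:1]=[C:9](C)C>>CC[C@@H:1]1[C:8](CC#N)=[N:5][S:2][C:9]1(C)C`

As drawn, from left to right, this step is a 1,3-dipolar cycloaddition of a nitrile sulfide to an alkene.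

Now I read the bonds. C8-C1 forms. S2-C9 forms. Each end of the chain of three atoms meets one end of the alkene. C1-C9 drops to a single bond. C8-N5 is drawn triple on the left and double on the right. The cyano group is carried through as drawn, and the formal charges are gone on the right. The ring reads C1, C8, N5, S2, C9 and back to C1. The ethyl-bearing carbon stands next to C8 in that ring, and the carbon with the two methyl groups stands next to S2.

That settles the drawing. I fix my terms now. By bond order is meant the Wiberg bond order in the IAO basis. Energies are given in electronic energy at B3LYP-D3(BJ)/def2-SVP in the gas phase, unless something else is named, and a barrier is counted from the complex of the two partners.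

I take the open points one at a time. How many stages does the path have? The path has a single stage. Where does the transition state lie? The transition state comes at 26% of the stretch of the path in which the bonds change. Judged by how far the bond changes have come, the transition state is early.

I watch the two new bonds, C8-C1 and S2-C9. 26% into the stretch of the path in which the bonds change, the electronic energy at B3LYP-D3(BJ)/def2-SVP in the gas phase stands at 13.3 kcal/mol above the complex of the two partners; C8-C1 is 2.23 Å long (bond order 0.28), S2-C9 is 2.94 Å long (0.19).

How high is the climb? The calculation gives a barrier of 13.3 kcal/mol in electronic energy above the complex of the two partners at B3LYP-D3(BJ)/def2-SVP in the gas phase. Beside it stands a barrier of 16.6 kcal/mol in electronic energy above the complex of the two partners at ωB97M-V/def2-TZVP//B3LYP-D3(BJ)/def2-SVP in the gas phase.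

I stay with C8-C1 and S2-C9 on the way down the far side. 74% into the stretch of the path in which the bonds change, the electronic energy at B3LYP-D3(BJ)/def2-SVP in the gas phase stands at 13.0 kcal/mol below the complex of the two partners; C8-C1 is 1.59 Å long (bond order 0.92), S2-C9 is 2.48 Å long (0.69).

At 74% of that stretch the path is not yet at its end: the energy there lies 26.0 kcal/mol above the minimum at the product end of the path. The path carries a -39.0 kcal/mol reaction energy in electronic energy between the minima at the two ends of the path at B3LYP-D3(BJ)/def2-SVP in the gas phase. With the geometries unchanged, a better level, ωB97M-V/def2-TZVP, gives this step a reaction energy of -49.6 kcal/mol.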